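The forecaster thought first of the radical centre in the two reacting structures. The reaction as drawn is `CC(C[C@H]1[C@@H]2CCC(/[C:7]([C@H]2OC1=O)=[CH:2]\[CH2:8])=C(C)C)=O.C(#N)[CH:1]=[CH2:5]>>O=C(C[C@@H]1C(O[C@H]2[C@H]1CCC(/[C:7]2=[CH:2]\[CH2:8][CH2:5][CH:1]C#N)=C(C)C)=O)C`. In kind, the step is an attack of a carbon radical on an alkene that bears an acceptor group. In the substrate, C8 is a methylene end that bears the radical and is joined to C2, and C2 is double-bonded to the ring carbon C7. Next to C7 stands a ring carbon with an exocyclic double bond to a carbon that carries two methyl groups. The acrylonitrile has a terminal methylene carbon, C5, double-bonded to C1, and C1 bears the cyano group. Between the two sides C8-C5 forms, and the product has its radical on C1.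

The forecaster reasoned that the spin would be shared over the allyl unit C8-C2-C7 and on into the exocyclic alkene. It expected the primary end C8 to attack C5 and to place the new radical beside the cyano group. The forecaster argued that the delocalised radical would give up much of its stabilisation on forming the new bond, and that a sigma bond and a cyano-stabilised radical would be a limited return. The forecaster expected the step to be only modestly exothermic, so the barrier should be clearly higher than for a simple alkyl radical. It thought a polar match between the alkyl-substituted radical and the electron-poor alkene would help a little. It expected a further cost from the dispersion binding lost in reaching the organised arrangement. The forecaster judged that the translational entropy penalty would be largely paid in the bound pair of partners. The forecaster pictured the forming C8-C5 bond as typical of radical additions, and it expected that bond to be slightly shorter than for reactive alkyl radicals because the stabilised radical should react later.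

The scale is gas-phase free energy (1 atm, 298 K, low modes after Grimme), from the complex of the two partners. The energies and geometries were taken from OrbMol v2 (a neural network potential). For the height of this step the computation yields a 13.6 kcal/mol barrier, and the blind forecast of 15.0 kcal/mol for the barrier lay 1.4 kcal/mol too high. This step carries a reaction energy that comes to -11.4 kcal/mol between the path's two minima. The barrier starts from one arrangement and conformer of the partners, and a lower one is not ruled out.

The geometries fill in the rest. For the bonds next to the new one, the optimised structures have C5-C1 at 1.33 Å at the reactant end of the path, C2-C8 measuring 1.37 Å at the reactant end and C7-C2 measuring 1.39 Å at the path's start. Against these stand C5-C1 measuring 1.49 Å at the path's end, C2-C8 measuring 1.50 Å at the product end and C7-C2 measuring 1.33 Å at the path's product end. The bond that forms appears there with C8-C5 at 1.55 Å in the path's last minimum. Between these two pictures come C5-C1 measuring 1.37 Å at the saddle, C2-C8 measuring 1.42 Å in the transition structure and C7-C2 measuring 1.36 Å at the saddle point. The bond that forms appears in this picture with C8-C5 at 2.17 Å at the saddle, and the forecast of 2.25 Å for C8-C5 lay 0.08 Å too long. The potential imitates ωB97M-V with def2-TZVPD.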